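`Br[C:6]#[N+:8][O-:9].Cc1ccc(S(=O)(=O)[C:7]#[N:1])cc1`

In `Br[C:6]#[N+:8][O-:9]`, C6 carries a bromine atom and is joined by a triple bond to N8, and N8 is joined to O9. The formal plus charge stands on N8 and the formal minus charge on O9. Neither C6 nor C7 carries a hydrogen atom. In `Cc1ccc(S(=O)(=O)[C:7]#[N:1])cc1`, C7 carries the sulfonyl group and is joined by a triple bond to N1. The sulfur of that group holds two further oxygen atoms and a benzene ring, which has a methyl group para to the sulfur.

The reaction as drawn is `Br[C:6]#[N+:8][O-:9].Cc1ccc(S(=O)(=O)[C:7]#[N:1])cc1>>Cc1ccc(S(=O)(=O)[c:7]2[o:9][n:8][c:6](Br)[n:1]2)cc1`. The step drawn here, read from left to right, is a 1,3-dipolar cycloaddition of a nitrile oxide to a nitrile.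

On the right of the arrow stands a ring of five atoms: O9, N8, C6, N1 and C7, in that sequence round the ring. The bromine molecule brings three ring atoms, C6, N8 and O9, and the sulfonyl molecule brings two, C7 and N1. The bromine atom stays on C6 and the sulfonyl group stays on C7. N1 lies between the two ring carbons, C6 and C7. Two bonds form, C6-N1 and O9-C7, and they join the ends of the chain C6, N8, O9 to the two ends of the triple bond of the partner. C6-N8 and N1-C7, triple as drawn on the left, are ring bonds on the right.

To follow these atoms along the path, energies and bond orders are needed. The level is B3LYP-D3(BJ)/def2-SVP in the gas phase and the energies are given in electronic energy, unless something else is named; a barrier is counted from the complex of the two partners. Charges are IAO charges and bond orders are Wiberg bond orders in the IAO basis. The two gaps to watch are C6-N1 and O9-C7: at 25% of the stretch of the path in which the bonds change the electronic energy at B3LYP-D3(BJ)/def2-SVP in the gas phase is 14.1 kcal/mol above the complex of the two partners, with C6-N1 at 2.17 Å (bond order 0.21), O9-C7 at 2.24 Å (0.18).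

The path runs in one stage. Where does the transition state lie? The transition state lies at 31% of the stretch of the path in which the bonds change.

How high does it stand? The calculation gives a 14.4 kcal/mol barrier in electronic energy above the complex of the two partners at B3LYP-D3(BJ)/def2-SVP in the gas phase, and beside it stands a 15.8 kcal/mol barrier in electronic energy above the complex of the two partners at ωB97M-V/def2-TZVP//B3LYP-D3(BJ)/def2-SVP in the gas phase.

How far have the two forming bonds come at the transition state? The two forming bonds have made 21% of their change in bond order at the transition state, on average: by that measure (under 40% early, over 60% late) it is early; where it lies on the way, in per cent of the stretch, is another measure.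

Then C6-N1 and O9-C7 once more: at 76% of the stretch of the path in which the bonds change the electronic energy at B3LYP-D3(BJ)/def2-SVP in the gas phase is 16.3 kcal/mol below the complex of the two partners, with C6-N1 at 1.56 Å (bond order 0.97), O9-C7 at 1.73 Å (0.75). The point at 76% of that stretch is not the path's end: its energy stands 36.5 kcal/mol above the minimum at the product end of the path. The calculation gives a reaction energy in electronic energy between the minima at the two ends of the path at B3LYP-D3(BJ)/def2-SVP in the gas phase that comes to -52.8 kcal/mol.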